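`CC[C:9](C)=[C:1]=O.BrC=[C:5]=[O:4]`

An ethyl group and a methyl group sit on C9, the outer carbon of ethylmethylketene, and a bromine atom sits on the carbon next to C5, the central carbon of bromoketene, in the reaction as drawn: `CC[C:9](C)=[C:1]=O.BrC=[C:5]=[O:4]>>CC[C@@:9]1(C)[C:1](=O)[O:4]/[C:5]1=C\Br`. The step drawn here, read from left to right, is a [2+2] cycloaddition of two ketenes to a 4-alkylidene beta-lactone (the diketene type). Ethylmethylketene is an open chain of C9, C1 and an oxygen atom, joined by two consecutive double bonds. Bromoketene is a chain of the bromine-bearing carbon, C5 and O4, joined in the same way. The product is one molecule with a four-membered ring made up of C9, C1, O4 and C5. Two bonds are new on the product side: C9-C5 joins the outer carbon of ethylmethylketene to the central carbon of bromoketene, and C1-O4 joins the central carbon of ethylmethylketene to the oxygen atom of bromoketene. C9-C1 drops to a single bond, and C5-O4 drops to a single bond. The drawing shows no bond gone outright. In the ring, C1 is a carbonyl carbon, and C5 bears an exocyclic double bond to the bromine-bearing carbon. With its two ring neighbours, C9 is a stereocentre, and the product is drawn with one configuration there. Each reaction energy is taken between the separate, relaxed molecules of the two sides; both levels are run on one set of geometries, from B3LYP-D3(BJ)/def2-SVP; the energies are electronic, in the gas phase. For this step the calculation gives a reaction energy of -36.6 kcal/mol at B3LYP-D3(BJ)/def2-SVP and of -30.4 kcal/mol at B3LYP-D3(BJ)/def2-TZVP; the shift is +6.2 kcal/mol. Within the class, over 134 counted steps, the shift has its median at +6.4 kcal/mol; +5.9 kcal/mol to +7.2 kcal/mol holds eight of ten; this step is among those counted and lies inside that span. On a further step of the class, the estimate of the reaction energy at B3LYP-D3(BJ)/def2-TZVP is the value at B3LYP-D3(BJ)/def2-SVP plus 6.4 kcal/mol, usually to within 0.8 kcal/mol, that span's farthest reach from its median; such a margin covers the move from one level to the other and says nothing of the error left at the second. This step by the rule: -36.6 kcal/mol plus 6.4 kcal/mol comes to -30.2 kcal/mol, where B3LYP-D3(BJ)/def2-TZVP gives -30.4 kcal/mol, a gap of 0.2 kcal/mol, inside the margin.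

How often such an estimate holds was counted on some computed cases of the class; for further cases it may hold less often.

With the geometries unchanged, a better level, ωB97M-V/def2-TZVP, gives this step a reaction energy of -37.8 kcal/mol.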